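A: Start with what the forecaster could see. It had the drawn structures, the list of bonds that change, the method and the medium. It had no energy, no length and no bond order from any calculation.

B: And the structures themselves?

A: The reactant is `[H]/N=[C:2](\[CH:9]=N\[H])[CH:7](C)[C:4](N)=O`. C2 is an imine carbon that carries C9, itself the carbon of a second imine group. C2 is also joined to C7, which bears a methyl group and the amide carbon C4. The products are `C[CH:7]=[C:2]=N` and `[H]/N=[CH:9]/[C:4](N)=O`.

B: So C9 changes partners.

A: Yes. C2-C9 breaks, C4-C9 forms and C7-C4 breaks. The reacting atoms C2, C7, C4 and C9 make a ring of four atoms at the transition state.

B: How did the forecaster get from there to a barrier?

A: The forecaster reasoned that a carbon group would have to shift across a short chain while a further bond is cleaved. It thought that orbital overlap in such a four-centre array should be poor. It argued that two strong sigma bonds would have to give way nearly at once. The forecaster thought that the carbonyl group on C4 and the nitrogen on C2 would help only slightly. A high barrier was therefore expected.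

B: And the geometry?

A: The forecaster assumed that splitting one molecule into two unsaturated fragments would cost energy. From that it inferred that the transition state should look like the products. It expected C7-C4 to be stretched beyond a normal single bond, and it expected C4-C9 to be only partly made.

B: Then let us take the geometry. Where is the new bond at the saddle point?

A: The optimised structure has a C4-C9 distance of 1.76 Å at the transition state, against a C4-C9 distance of 1.51 Å at the product end of the path. The blind forecast of 2.02 Å for C4-C9 at the transition state is 0.26 Å longer than the calculated value.

B: What about the bond from C7 to the amide carbon?

A: It starts from a C7-C4 distance of 1.54 Å at the reactant end of the path, and the saddle point shows a C7-C4 distance of 1.60 Å at the transition state. On that distance, the forecast of 2.12 Å for C7-C4 is 0.52 Å longer than the calculated value.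

B: The third bond of the set is C2-C9. How long is it there?

A: The calculation finds a C2-C9 distance of 2.21 Å, and C7-C4 at the transition state, 1.60 Å, is shorter than C2-C9, 2.21 Å.

B: Lengths are one measure. How far have the bonds changed electronically?

A: A definition is needed here: by bond order is meant the Wiberg bond order in the IAO basis, by charge the IAO charge, at B3LYP-D3(BJ)/def2-SVP. With that measure, C2-C9 has covered 79% of the way to its product bond order at the transition state, and C4-C9 has covered 64% of the way to its product bond order. For the remaining bond, C7-C4 has covered 12% of the way to its product bond order. The two breaking sigma bonds are thus further out of step than in the forecast that they would give way nearly at once.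

B: Is there a sequence along the path?

A: Along the path C4-C9 changes before C7-C4, and along the path C7-C4 lags behind C2-C9. Still, the path has a single stage.

B: What does the reactive mode look like?

A: The saddle point has a single imaginary frequency of 649i cm-1. In it, of the stretching of the three forming and breaking bonds in the imaginary mode, C4-C9 makes up 48%, and of the stretching of the three forming and breaking bonds in the imaginary mode, C2-C9 makes up 46%.

B: Averaged over the set, where does that put the saddle point?

A: The three forming and breaking bonds have made 52% of their change in bond order on average at the transition state. As to its place on the path, the blind forecast that the transition state would be late does not hold: the transition state is central.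

B: That leaves the energies. Under which convention?

A: What follows is electronic energy at ωB97M-V/def2-TZVP on geometries from B3LYP-D3(BJ)/def2-SVP in the gas phase wherever nothing else is named, with each barrier counted from the minimum at the reactant end of the path. The two ends of the path are separated by a reaction energy in electronic energy between the minima at the two ends of the path at ωB97M-V/def2-TZVP//B3LYP-D3(BJ)/def2-SVP in the gas phase that comes to 27.6 kcal/mol.

B: And the height of the climb?

A: The computed path has a 97.8 kcal/mol barrier in electronic energy above the minimum at the reactant end of the path at ωB97M-V/def2-TZVP//B3LYP-D3(BJ)/def2-SVP in the gas phase. The blind forecast of 62.0 kcal/mol for the barrier in electronic energy above the minimum at the reactant end of the path at ωB97M-V/def2-TZVP//B3LYP-D3(BJ)/def2-SVP in the gas phase lies 35.8 kcal/mol under the calculated value.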